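A forecaster working blind has the drawn reaction `C[N-:7][N+:5]#[C:9]C(F)(F)F.FC[C:1]#[CH:4]>>C[n:7]1[n:5][c:9](C(F)(F)F)[cH:4][c:1]1CF`, together with the bonds that change, the name of the level of theory, the medium and the questions to answer. It has no energy, no distance and no orbital level from the calculation. As drawn, from left to right, this step is a 1,3-dipolar cycloaddition of a nitrile imine to an alkyne. Partner A is `C[N-:7][N+:5]#[C:9]C(F)(F)F`, which bears N5, N7 and C9, and partner B is `[CH:4]#[C:1]CF`, which bears C1 and C4. In partner A, N5 stands between N7 and C9. N7 carries a methyl group and a formal negative charge. N5 carries a formal positive charge and is drawn with a triple bond to C9, and C9 carries the trifluoromethyl group. In partner B, C1 and C4 share a triple bond. C4 is the terminal carbon with its hydrogen, and C1 carries the fluoromethyl group. Two bonds form, C9-C4 and N7-C1, and the product as drawn has a ring of five atoms, running N7, N5, C9, C4, C1.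

The forecaster reasoned that the trifluoromethyl group should pull down the frontier orbitals of partner A, and that this would make it a good electrophilic partner for a near-neutral alkyne. From the structures one would expect only a mild pull from the fluoromethyl group on partner B. The forecaster judged that orbital control would be mixed, and that the barrier should fall somewhat below that of an unactivated pairing of the same two kinds of molecule. The forecaster expected this step to release a great deal of energy once the new ring closed, and it reasoned that the transition state should therefore be early. The forecaster expected the electrophilic carbon C9 to bond readily to the unsubstituted carbon C4, and it guessed the shorter of the two distances for that contact. The forecaster expected N7-C1 to stay the longer contact, with C1 the more encumbered carbon and the nitrogen the more weakly bonding terminus. Both distances should stay long at an early transition state.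

The optimised saddle point has a single imaginary frequency of 295i cm-1, and the path has a single stage. For the energies that come next, unless the sentence names something else, read every energy as electronic energy at ωB97M-V/def2-TZVP on geometries from B3LYP-D3(BJ)/def2-SVP in the gas phase and every barrier as measured from the separated molecules. Across the whole step the calculation places a -120.3 kcal/mol reaction energy at ωB97M-V/def2-TZVP//B3LYP-D3(BJ)/def2-SVP in the gas phase, in electronic energy, between the separate, relaxed molecules of the two sides. The climb to the saddle point comes next: the barrier in electronic energy above the separated molecules in the gas phase, always with the saddle point and the minima on both sides as optimised at B3LYP-D3(BJ)/def2-SVP, comes to 5.6 kcal/mol at M06-2X/6-311+G(d,p), 4.2 kcal/mol at ωB97X-D/def2-SVP and 6.0 kcal/mol at ωB97M-V/def2-TZVP. The blind forecast of 11.0 kcal/mol for the barrier in electronic energy above the separated molecules at ωB97M-V/def2-TZVP//B3LYP-D3(BJ)/def2-SVP in the gas phase proved 5.0 kcal/mol too high.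

Reaching the saddle point costs each partner some deformation: the electronic distortion energy of partner A at B3LYP-D3(BJ)/def2-SVP in the gas phase, 9.1 kcal/mol, is larger than that of partner B, 3.4 kcal/mol. Opposing that cost stands an electronic interaction energy of -11.3 kcal/mol between the two distorted partners at the transition state at B3LYP-D3(BJ)/def2-SVP in the gas phase. The frontier orbitals of the separate molecules place the HOMO of partner A at -7.0 eV at B3LYP-D3(BJ)/def2-SVP and the LUMO of partner A at -1.4 eV at B3LYP-D3(BJ)/def2-SVP. Partner B has the HOMO of partner B at -7.8 eV at B3LYP-D3(BJ)/def2-SVP and the LUMO of partner B at 0.1 eV at B3LYP-D3(BJ)/def2-SVP. Across the two molecules, the gap from the HOMO of partner A to the LUMO of partner B at B3LYP-D3(BJ)/def2-SVP, 7.2 eV, is larger than the gap from the HOMO of partner B to the LUMO of partner A at B3LYP-D3(BJ)/def2-SVP, 6.3 eV.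

The geometry of the saddle point answers the question of the distances. The optimised structure has C9-C4 at 2.28 Å at the transition state. The forecast of 2.25 Å for C9-C4 proved 0.03 Å too short, which counts as a hit. On the nitrogen side of the closing ring, the calculation has N7-C1 at 2.58 Å. The forecast of 2.45 Å for N7-C1 proved 0.13 Å too short, which counts as a hit. For scale, the path ends with C9-C4 at 1.42 Å at the product end of the path and N7-C1 at 1.37 Å.

How far the electrons have moved at the saddle point is a separate question from the distances. By bond order is meant the Wiberg bond order in the IAO basis, by charge the IAO charge, at B3LYP-D3(BJ)/def2-SVP. The two new contacts carry a bond order of 0.22 for C9-C4 at the transition state and a bond order of 0.14 for N7-C1. The bonds already present in the partners stand at a bond order of 1.55 for N5-N7, a bond order of 2.01 for C9-N5 and a bond order of 2.65 for C4-C1. Along the reaction coordinate itself, C9-C4 makes up 77% of the stretching of the two forming bonds in the imaginary mode, and N7-C1 makes up 23% of the stretching of the two forming bonds in the imaginary mode. Along the path C9-C4 changes before N7-C1. The calculation assigns a synchronicity of 0.79 at the transition state. Measured against the whole path, C9-C4 stands at 17% of its change in bond order at the transition state, and N7-C1 stands at 11% of its change in bond order. Over the pair, the two forming bonds have made 14% of their change in bond order on average. The blind forecast that the transition state would be early holds: the saddle point is early.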